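Four bonds to hydrogen have to change in `C1CC1[NH2+:1][BH3-:6].C/[CH:9]=[N:7]/C>>C1CC1[NH:1][BH2:6].C[CH2:9][NH:7]C`: H1-N1 and B6-H6 break, while H1-N7 and H6-C9 form. Reading the drawing, H1 goes from N1 to N7 and H6 goes from B6 to C9. C9-N7 drops to a single bond. The formal charges on N1 and B6 are gone on the right-hand side, where the products are `BNC1CC1` and `CCNC`.

The step drawn here, read from left to right, is a transfer of two hydrogens from an amine borane to an imine.

As a synthetic chemist I want one figure for the cost of that step, yet a calculation offers several, all for the same saddle point. How high is the barrier? Which kind of energy is being quoted? How far does the figure move when the kind of energy changes, and when the method changes?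

Start with the plainest convention. What follows is electronic energy at ωB97M-V/def2-TZVP on geometries from B3LYP-D3(BJ)/def2-SVP in the gas phase wherever nothing else is named, with each barrier counted from the separated molecules. On that basis the saddle point stands at a 14.9 kcal/mol barrier in electronic energy above the separated molecules at ωB97M-V/def2-TZVP//B3LYP-D3(BJ)/def2-SVP in the gas phase.

Now take the kinds of energy one at a time, on the same saddle point. Bringing in zero-point energy, the step has a 12.8 kcal/mol barrier in electronic energy with zero-point energy above the separated molecules at ωB97M-V/def2-TZVP//B3LYP-D3(BJ)/def2-SVP in the gas phase. As an enthalpy, the step has a 12.3 kcal/mol barrier in enthalpy above the separated molecules at ωB97M-V/def2-TZVP//B3LYP-D3(BJ)/def2-SVP in the gas phase. Read at the geometry's own level, going from electronic energy to electronic energy with zero-point energy at B3LYP-D3(BJ)/def2-SVP in the gas phase lowers the barrier, counted from the separated molecules, by 2.1 kcal/mol, and going from electronic energy to enthalpy at B3LYP-D3(BJ)/def2-SVP in the gas phase lowers the barrier, counted from the separated molecules, by 2.6 kcal/mol.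

The figure of activation that goes into a rate is the gap between the saddle point and the starting molecules at a given temperature and standard state.

In harmonic free energy, the calculation shows a 24.7 kcal/mol barrier in free energy (harmonic, 1 atm) above the separated molecules at ωB97M-V/def2-TZVP//B3LYP-D3(BJ)/def2-SVP in the gas phase. Treating the low modes after Grimme gives a 25.3 kcal/mol barrier in free energy (low modes after Grimme, 1 atm) above the separated molecules at ωB97M-V/def2-TZVP//B3LYP-D3(BJ)/def2-SVP in the gas phase. Changing the standard state gives a 22.8 kcal/mol barrier in free energy (harmonic, 1 M) above the separated molecules at ωB97M-V/def2-TZVP//B3LYP-D3(BJ)/def2-SVP in the gas phase. The low-mode treatment on that standard state comes to a 23.4 kcal/mol barrier in free energy (low modes after Grimme, 1 M) above the separated molecules at ωB97M-V/def2-TZVP//B3LYP-D3(BJ)/def2-SVP in the gas phase. Back at the geometry's own level, going from electronic energy to free energy (low modes after Grimme, 1 M) at B3LYP-D3(BJ)/def2-SVP in the gas phase raises the barrier, counted from the separated molecules, by 8.5 kcal/mol.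

Next, hold the structures still and change only the method that scores them. The barrier in electronic energy above the separated molecules in the gas phase, always with the saddle point and the minima on both sides as optimised at B3LYP-D3(BJ)/def2-SVP, comes to 7.4 kcal/mol at B3LYP-D3(BJ)/def2-SVP, 16.7 kcal/mol at B3LYP/6-31G(d), 13.8 kcal/mol at M06-2X/def2-TZVP, 13.5 kcal/mol at ωB97X-D/def2-TZVP and 14.9 kcal/mol at ωB97M-V/def2-TZVP. Set against the starting point, going from B3LYP-D3(BJ)/def2-SVP to B3LYP/6-31G(d)//B3LYP-D3(BJ)/def2-SVP, in electronic energy in the gas phase, raises the barrier, counted from the separated molecules, by 9.3 kcal/mol. Likewise, going from B3LYP-D3(BJ)/def2-SVP to M06-2X/def2-TZVP//B3LYP-D3(BJ)/def2-SVP, in electronic energy in the gas phase, raises the barrier, counted from the separated molecules, by 6.4 kcal/mol. In the same way, going from B3LYP-D3(BJ)/def2-SVP to ωB97X-D/def2-TZVP//B3LYP-D3(BJ)/def2-SVP, in electronic energy in the gas phase, raises the barrier, counted from the separated molecules, by 6.1 kcal/mol.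

Where does the step lead? The path closes with a reaction energy in electronic energy between the minima at the two ends of the path at B3LYP-D3(BJ)/def2-SVP in the gas phase that comes to -17.6 kcal/mol. The step also has a reaction energy in electronic energy between the minima at the two ends of the path at ωB97M-V/def2-TZVP//B3LYP-D3(BJ)/def2-SVP in the gas phase that comes to -19.5 kcal/mol.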